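Every bond stays where it is across this step, and the far end of the molecule keeps its drawing: a thiophene with a saturated carbocycle fused to it, an isopropyl ester on the thiophene, and a thiourea on the carbon beside that ester. Here is the molecule: `CC(C)OC(=O)c1c([NH:2][C:8](=S)[N:1]2[CH2:4][CH2:6][NH:3][CH2:9][CH2:5]2)sc2c1CCC2`. The step is a piperazine ring moving out of its chair. The atoms that fold are C5-C9-N3-C6-C4-N1, which is the whole ring, with its nitrogens opposite each other. Behind both energies and geometries stands OrbMol v2 (a neural network potential). N1 carries the thiocarbonyl carbon C8, and C8 also bonds to N2, which links the thiourea to the thiophene. N3 carries only its hydrogen H3 beside its ring carbons C6 and C9. For anyone tracking this scaffold, the parts to watch are the ring and the thiourea nitrogen that belongs to it.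

The drawing leaves several things open. Which way does H3 point at the start? How far does the ring pucker change on the way out of the chair? Does N1 stay pyramidal, or does it go flat as the ring folds? Does the thiourea stay in line with N1, or does it turn about C8-N1? And what does it cost to leave the chair, and where does the step end?

Read the shape at the three points in order. The chair is the one in which H3 on N3 is axial. A chair stands at the start and a twist-boat at the end. At the saddle point the total pucker of the ring comes to 0.58 Å; it is 0.53 Å in the chair and 0.74 Å in the twist-boat. The angle sum at N1 moves from about 355° through 360° at the saddle to about 360°. The twist about C8-N1 (zero when flat) measures about 5° in the transition state.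

Now the energies. Gas-phase electronic energy is meant, measured from the first minimum, if nothing else is said. Leaving the chair takes a 5.0 kcal/mol barrier in electronic energy and a barrier of 5.7 kcal/mol in free energy at 298 K, low modes after Grimme. The path started from a single starting conformer. The step ends 2.9 kcal/mol above its start in electronic energy. In free energy at 298 K the end lies at 3.3 kcal/mol against the start. The potential imitates ωB97M-V in def2-TZVPD. The twist-boat holds a return barrier of 2.1 kcal/mol in electronic energy. This is the first leg of a ring inversion; the way on to the other chair was not computed.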